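How high is the pass between the two structures of this step, `O=[N+]([O-])c1ccc([C@@H:4]2[CH:1]=[CH:3][O:8]2)cc1>>O=[N+]([O-])c1ccc(/[CH:4]=[CH:1]/[CH:3]=[O:8])cc1`?

The step drawn here, read from left to right, is a four-electron ring opening of a 2H-oxete.

Which bonds have to change? The reactant holds a four-membered ring of three carbons and one oxygen. Going round it, O8 is bonded to C3, C3 to C1 by a double bond, C1 to C4, and C4 back to O8. In the product the chain runs from C4 through C1 and C3 to O8, and the ring is gone. O8-C4 is the one bond that breaks. O8-C3 rises to a double bond, C1-C4 rises to a double bond, and C3-C1 drops to a single bond.

Which groups sit at the reacting atoms? C4 carries one hydrogen and a benzene ring with a nitro group at the position opposite. C1 and C3 carry one hydrogen each. The aromatic ring therefore stands on the carbon that loses the oxygen, and the question is what happens at that carbon-oxygen bond.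

How long is the breaking bond when the structure reaches the saddle point? The ring starts with O8-C4 at 1.47 Å at the reactant end of the path. The optimised saddle point has O8-C4 at 1.97 Å at the transition state.

How far has each bond travelled by then? Here the bond orders are of Wiberg's kind, in the IAO basis and the charges are IAO charges, at B3LYP-D3(BJ)/def2-SVP. In the calculation, O8-C4 has covered 48% of the way to its product bond order at the transition state. The breaking bond appears as O8-C4 with a bond order of 0.51. Beside it, the bonds that change order stand as O8-C3 with a bond order of 1.36, C1-C4 with a bond order of 1.19 and C3-C1 with a bond order of 1.54.

Where does this place the saddle point between ring and chain? The transition state is central. Does the path pause anywhere on the way? The path runs in one stage.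

Does electron density collect on the oxygen as its bond to C4 stretches? The calculation starts with O8 with a charge of -0.37 e at the reactant end of the path and C4 with a charge of 0.11 e. Beside these stand O8 with a charge of -0.42 e at the transition state and C4 with a charge of 0.07 e.

How high, then, is the pass? From here on, energies are given in electronic energy at ωB97X-D/def2-SVP//B3LYP-D3(BJ)/def2-SVP in the gas phase, unless something else is named, and a barrier is counted from the minimum at the reactant end of the path. The ring has to clear a barrier in electronic energy above the minimum at the reactant end of the path at ωB97X-D/def2-SVP//B3LYP-D3(BJ)/def2-SVP in the gas phase that comes to 24.3 kcal/mol.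

And where does the step end? The open chain is reached with a -27.1 kcal/mol reaction energy in electronic energy between the minima at the two ends of the path at ωB97X-D/def2-SVP//B3LYP-D3(BJ)/def2-SVP in the gas phase.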